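`[CH3:9][OH:7].FC(F)(F)[C:2](C1CC1)=[O:6]`

The question is how high the barrier of this step is, how that number depends on the settings of the calculation, and where the step leads. The carbonyl carbon C2 of `[O:6]=[C:2](C1CC1)C(F)(F)F` carries a trifluoromethyl group and a cyclopropyl group, and it is double-bonded to O6. In the methanol molecule `[CH3:9][OH:7]`, the carbon C9 carries H9 and the oxygen O7 carries H7. The reaction as drawn is `[CH3:9][OH:7].FC(F)(F)[C:2](C1CC1)=[O:6]>>[CH2:9]=[O:7].FC(F)(F)[C@H:2](C1CC1)[OH:6]`.

As drawn, from left to right, this step is an uncatalysed transfer of two hydrogens from an alcohol to a carbonyl group.

Two bonds break, H9-C9 and O7-H7, and two form, H9-C2 and H7-O6. C2-O6 drops to a single bond and C9-O7 rises to a double bond. In the products, formaldehyde and the alcohol, C2 bears the former H9 and O6 bears the former H7.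

The forecaster reasoned that the trifluoromethyl group would make C2 extremely electrophilic. It expected this to lower the barrier and to make the reduction of the ketone release more energy. The forecaster judged methanol the weakest hydride donor among alcohols. The forecaster expected the oxidation of methanol to cost energy and the reduction of the ketone to release somewhat more, so that the whole step should release energy overall. The forecaster reasoned that a double transfer with no metal or acid would demand a tight cyclic geometry with two bonds partly broken at once. It expected the electrophilic ketone to trim this barrier without making it low.

The answer needs a convention: barriers are counted from the separated molecules; unless something else is named they are given in electronic energy, in the gas phase, at ωB97M-V/def2-TZVP//B3LYP-D3(BJ)/def2-SVP. The calculation finds a barrier in electronic energy above the separated molecules at ωB97M-V/def2-TZVP//B3LYP-D3(BJ)/def2-SVP in the gas phase that comes to 29.8 kcal/mol. As for the height of the climb, the blind forecast of 36.0 kcal/mol for the barrier in electronic energy above the separated molecules at ωB97M-V/def2-TZVP//B3LYP-D3(BJ)/def2-SVP in the gas phase came out 6.2 kcal/mol too high.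

Next comes the level of theory, on unchanged geometries. With the saddle point and the minima on both sides kept as optimised at B3LYP-D3(BJ)/def2-SVP, the barrier in electronic energy above the separated molecules in the gas phase comes to 20.3 kcal/mol at B3LYP-D3(BJ)/def2-SVP, 29.4 kcal/mol at ωB97X-D/6-311+G(d,p), 23.8 kcal/mol at ωB97X-D/def2-SVP and 29.8 kcal/mol at ωB97M-V/def2-TZVP. Against the geometry's own level, going from B3LYP-D3(BJ)/def2-SVP to ωB97X-D/def2-SVP//B3LYP-D3(BJ)/def2-SVP, in electronic energy in the gas phase, raises the barrier, counted from the separated molecules, by 3.5 kcal/mol. The second comparison runs the same way: going from B3LYP-D3(BJ)/def2-SVP to ωB97X-D/6-311+G(d,p)//B3LYP-D3(BJ)/def2-SVP, in electronic energy in the gas phase, raises the barrier, counted from the separated molecules, by 9.1 kcal/mol.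

Continuum solvent comes last. Going from the gas phase to a conductor-like polarizable continuum model of toluene at B3LYP-D3(BJ)/def2-SVP, in electronic energy, raises the barrier, counted from the separated molecules, by 1.5 kcal/mol. For the other solvent, going from the gas phase to a conductor-like polarizable continuum model of acetonitrile at B3LYP-D3(BJ)/def2-SVP, in electronic energy, raises the barrier, counted from the separated molecules, by 2.6 kcal/mol. With its second model, going from the gas phase to the SMD (solvation model based on density) continuum model of acetonitrile at B3LYP-D3(BJ)/def2-SVP, in electronic energy, raises the barrier, counted from the separated molecules, by 1.5 kcal/mol.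

What remains is where the step leads. The step ends at a reaction energy in electronic energy between the separate, relaxed molecules of the two sides at ωB97M-V/def2-TZVP//B3LYP-D3(BJ)/def2-SVP in the gas phase that comes to 3.1 kcal/mol. For that balance, the blind forecast of -5.0 kcal/mol for the reaction energy in electronic energy between the separate, relaxed molecules of the two sides at ωB97M-V/def2-TZVP//B3LYP-D3(BJ)/def2-SVP in the gas phase came out 8.1 kcal/mol too low. The path closes with a reaction energy in electronic energy between the minima at the two ends of the path at ωB97M-V/def2-TZVP//B3LYP-D3(BJ)/def2-SVP in the gas phase that comes to 1.8 kcal/mol. The path also shows a reaction energy in electronic energy between the minima at the two ends of the path at B3LYP-D3(BJ)/def2-SVP in the gas phase that comes to 3.4 kcal/mol.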